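Start with the bonds that change in this step: `FC(F)(F)c1ccc(=[O:1])n(Cc2ccc[c:5]([I:6])c2)c1.[Cu:2]<-1(<-[NH:4](CC[NH:8]1C)C)[N:3]1CCCC1=[O:7]>>[Cu:2]<-1([N:3]2CCCC2=[O:7])(<-[NH:4](CC[NH:8]1C)C)([I:6])[c:5]1cc(Cn2cc(C(F)(F)F)ccc2=[O:1])ccc1`. In the drawing Cu2-C5 and Cu2-I6 form, and C5-I6 breaks. What happens here is the cleavage of an aryl-halogen bond at a neutral copper complex, an oxidative addition. What sits on the metal? The ligands of Cu2 at the start include dimethylethylenediamine and a deprotonated pyrrolidinone. The partner is a pyridone ring with a trifluoromethyl group, and its ring nitrogen carries a benzyl group with I6 on C5. The two drawn molecules make up a single complex at the start. At the start the aryl halide lies beside the complex and is not bound to Cu2, so the barrier holds its whole approach. Behind energies and coordinates stands OrbMol v2, a neural network potential. All three points were computed with paired spins, as a singlet.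

The forecaster was given the drawing, the kind of step, the method and a note on the starting form, and no number. The forecaster took the amide nitrogen N3 as the main donor, pushing density into an electron-rich copper, while the carbonyl O7 accepted hydrogen bonds from H4 and H8 and stabilised the start. It pictured the aryl iodide as held beside the complex by dispersion and weak contacts through the pyridone oxygen O1, a stabilisation that had to be paid for. Reaching the saddle point meant bending the metal geometry and moving Cu2 over the C5-I6 bond in a concerted insertion, and copper, with its contracted d shell, resisted its higher oxidation level; a substantial barrier and a late saddle point seemed likely. The forecaster judged that the meta substituent offered little help, although iodide, a good leaving group, kept the barrier in check. It reasoned that the crowded higher-valent product lay uphill by a moderate amount, as the new Cu2-C5 and Cu2-I6 bonds only partly repaid the broken bond and the promotion energy. At the saddle point, it pictured Cu2-C5 as almost formed and C5-I6 as well stretched.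

Now for the calculation. OrbMol v2 approximates ωB97M-V/def2-TZVPD, and a small network trained at this level on similar steps corrected its electronic energies. Zero-point energy is left out of the electronic energies. Gas-phase electronic energy is meant, measured from the starting minimum. You cross a 16.1 kcal/mol barrier. Just one starting arrangement and conformer of the partners was followed. The forecast of 27.0 kcal/mol for the barrier came out 10.9 kcal/mol too high. And the end of the step? The second minimum sits 12.7 kcal/mol above the first, which leaves 3.4 kcal/mol for the reverse step. The forecast of 13.0 kcal/mol for the end minus the start proved 0.3 kcal/mol too high.

What does the metal centre look like along the way? At the transition state Cu2-C5 is 2.06 Å, in the product form 1.91 Å. For Cu2-C5 at the saddle point the forecast was 1.99 Å, 0.07 Å too short. C5-I6 moves from 2.09 Å through 2.38 Å at the saddle point to 2.91 Å. On C5-I6 in the transition state the forecaster offered 2.42 Å, which is 0.04 Å too long. At the transition state Cu2-I6 is 2.53 Å, in the product form 2.47 Å, and Cu2-N3 passes from 2.00 Å in the transition structure to 1.94 Å in the product form. The angle C5-Cu2-I6 is 61° in the transition state and 82° in the product form, and the angle N3-Cu2-C5 goes from 96° in the transition structure to 86° in the product form. What becomes of the contacts to O1 and O7? At the transition state the distance H8···O1 measures 3.6 Å; it is 2.0 Å in the reactant form and 3.5 Å in the product form. H4···O7 is 1.9 Å in the reactant form, 1.8 Å at the saddle and 1.8 Å in the product form. Copper holds one nitrogen of the chelating ligand only loosely at the end of this step.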